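Which bonds are made and which are lost in the step `F[C:5](=[CH2:7])[CH:6]=[O:1].C1CO[CH:3]=[CH:8]C1>>F[C:5]1=[CH:6][O:1][C@@H:3]2OCCC[C@@H:8]2[CH2:7]1`, and what stands at its reacting atoms?

A fluorine sits on C5 of `[CH2:7]=[C:5](F)[CH:6]=[O:1]`; next to C5 stands the aldehyde carbon C6, which carries O1 as its double-bonded oxygen, and C7 is the methylene end of the carbon-carbon double bond. In `[CH:8]1=[CH:3]OCCC1`, a ring of six atoms with one oxygen, C3 is bonded to that ring oxygen and C8 to a ring methylene group, and each of these two alkene carbons bears one hydrogen. The step drawn here, read from left to right, is a hetero-Diels-Alder reaction of a heterodiene with an alkene.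

In the product `F[C:5]1=[CH:6][O:1][C@@H:3]2OCCC[C@@H:8]2[CH2:7]1` two bonds form: C7-C8 forms between the methylene end of the heterodiene and the alkene carbon C8, and O1-C3 forms between the aldehyde oxygen and the alkene carbon C3. C7-C5, C6-O1 and C8-C3 each drop to a single bond, and C5-C6 rises to a double bond, with the fluorine on its C5 end. The new ring holds C5, C6, O1, C3, C8 and C7, six atoms, and it shares C8-C3 with the ring of `[CH:8]1=[CH:3]OCCC1`. C3 now bears two oxygens, O1 and the ring oxygen, beside its hydrogen, and the product is drawn with a defined configuration at both C3 and C8.

Only the level of the energy changes: the geometries are those of B3LYP-D3(BJ)/def2-SVP; reaction energies are differences between the separate, relaxed molecules of the two sides; all energies are electronic energies in the gas phase. At B3LYP/def2-SVP this step's reaction energy is -25.0 kcal/mol; at B3LYP-D3(BJ)/def2-SVP it is -32.2 kcal/mol: a shift of -7.2 kcal/mol. Within the class, over 174 counted steps, the shift has its median at -6.8 kcal/mol; -8.8 kcal/mol to -5.6 kcal/mol holds eight of ten; among those counted, this step lies inside that span. As to a further step of the class, take 6.8 kcal/mol off the value at B3LYP/def2-SVP, and the result estimates its reaction energy at B3LYP-D3(BJ)/def2-SVP, usually to within 2.0 kcal/mol (how far the span above reaches from its median); the margin tells how well the one level can stand in for the other in this class, not how accurate either is. For this step the rule yields -25.0 kcal/mol less 6.8 kcal/mol, that is -31.8 kcal/mol; the calculation at B3LYP-D3(BJ)/def2-SVP has -32.2 kcal/mol; 0.4 kcal/mol apart, inside the margin.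

How often such an estimate holds was counted on some computed cases of the class; for further cases it may hold less often.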